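Which bonds have to be made and broken here, and between which labelled atoms? Read them off the drawing: `[CH2:6]=[S+:9][O-:3].C[C:7](C)=[CH:8]C(F)(F)F>>C[C:7]1(C)[CH2:6][S:9][O:3][C@@H:8]1C(F)(F)F`. As drawn, from left to right, this step is a 1,3-dipolar cycloaddition of a sulfine (a thiocarbonyl oxide) to an alkene.

What is new on the product side? Two bonds: C6-C7 joins the methylene end of the sulfine to the alkene carbon C7, and O3-C8 joins the sulfine oxygen to the alkene carbon C8. And what is gone? The double bond C6-S9 drops to a single bond, and the double bond C7-C8 drops to a single bond.

Now take each molecule in turn. On the left, the sulfine `[CH2:6]=[S+:9][O-:3]` is a chain of C6, S9 and O3, with a formal plus charge on S9 and a formal minus charge on O3; C6 carries two hydrogens. Its partner is the alkene `C[C:7](C)=[CH:8]C(F)(F)F`. What sits on its two double-bonded carbons? C7 carries two methyl groups, and C8 carries one hydrogen and the trifluoromethyl group. On the right you have one neutral molecule, `C[C:7]1(C)[CH2:6][S:9][O:3][C@@H:8]1C(F)(F)F`, with a five-membered ring that runs C7, C6, S9, O3, C8. C8 is a stereocentre there, drawn with one configuration.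

The geometries come from B3LYP-D3(BJ)/def2-SVP and stay the same at both levels; reaction energies are differences between the separate, relaxed molecules of the two sides; electronic energies in the gas phase are used throughout. This step's reaction energy is -43.3 kcal/mol at B3LYP-D3(BJ)/def2-SVP and -23.5 kcal/mol at B3LYP-D3(BJ)/def2-TZVP; the shift is +19.8 kcal/mol. Over 512 counted steps of this class, the median shift is +18.3 kcal/mol and eight of ten fall between +17.3 kcal/mol and +19.8 kcal/mol; this step, one of those counted, lies at the upper end of that span. On a further step of the class, the reaction energy at B3LYP-D3(BJ)/def2-TZVP is estimated as the one at B3LYP-D3(BJ)/def2-SVP plus 18.3 kcal/mol; the margin is 1.5 kcal/mol, as far as that span reaches from the median; that margin is on the change of level alone. For this step the rule yields -43.3 kcal/mol plus 18.3 kcal/mol, that is -25.0 kcal/mol; the calculation at B3LYP-D3(BJ)/def2-TZVP has -23.5 kcal/mol; 1.5 kcal/mol apart, inside the margin.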